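What is the barrier of this step, and what margin do I keep on a further step of its kind?

Start from the drawing, `C[C:5](C[CH2:2]O)=[O:8]>>C[C:5]1([OH:8])C[CH:2]1O`: C5 is a ketone carbon, double-bonded to O8 and bearing a methyl group, and C2 is the end carbon of the chain, bearing a hydroxyl group and two hydrogens, H2 among them. The steps of one class all share one pattern of changing bonds between the same elements; in this step a carbon-carbon bond forms, a hydrogen-oxygen bond forms, a carbon-hydrogen bond breaks and a carbon-oxygen double bond becomes a single bond; the members are steps that start from one molecule, taken from two public data sets and computed anew. Membership goes by the changing bonds and by which of them share an atom, not by what else the molecule bears; the largest member has 10 non-hydrogen atoms.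

Now to what happens. The chain holds four carbons, with one methylene group between C5 and C2. The C2-H2 bond breaks, and H2 ends up on O8, where the new O8-H2 bond forms. The new C2-C5 bond forms across that methylene group, and C5-O8 drops to a single bond. At the saddle point, C2, H2, O8 and C5 form a ring of four atoms. The product `C[C:5]1([OH:8])C[CH:2]1O` holds a new ring of three carbons, closed through the methylene group. C5 now bears the methyl group and a hydroxyl group made of O8 and the former H2, and C2 bears its original hydroxyl group and one hydrogen.

Measured from the minimum at the reactant end of the path, the two barriers share one level, B3LYP-D3(BJ)/def2-SVP in the gas phase, which also gave geometries and harmonic frequencies; in this class one molecule passes through the saddle point. To the electronic barrier is added the change in zero-point energy, the energy that a molecule's vibrations keep even at absolute zero. This step's barrier: 98.2 kcal/mol in electronic energy, 94.6 kcal/mol with zero-point energy; the correction is -3.6 kcal/mol. 96 steps counted for the class: a median correction of -3.5 kcal/mol, four in five between -4.5 kcal/mol and -2.6 kcal/mol; this step's correction lies inside that range. With only the electronic barrier of a further step in hand: take off 3.5 kcal/mol, keep 1.0 kcal/mol as margin; at least four of five counted steps lay inside. 98.2 kcal/mol less 3.5 kcal/mol leaves 94.7 kcal/mol; computed: 94.6 kcal/mol; the gap, 0.1 kcal/mol, lies inside the margin.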